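What could the forecaster see, and what not? It saw the two drawn structures, the list of bonds that change, and the question asked; it saw no length, no bond order and no energy. The reactant is `C/[CH:3]=[C:7](\O)[N:8](C)[C:6](N)=O` and the product is `C[CH:3]([C:6](N)=O)/[C:7](O)=[N:8]/C`. Anyone can read the change off the drawings. In the reactant the carbamoyl carbon C6 is bonded to N8. In the product it is bonded to C3. C6-C3 forms and N8-C6 breaks. C7 is bonded to both C3 and N8, so the four reacting atoms make a four-membered ring at the saddle point.

What has to be known in order to name a barrier from that alone? The forecaster reasoned that a ring of four atoms would put the migrating carbonyl carbon in a costly arrangement. It thought that the orbital overlap for a shift over a three-atom unit would be poor, so it expected a barrier above that of ordinary six-ring pericyclic steps. The hydroxyl group, the amino group and the methyl group on nitrogen were expected to ease the cost somewhat. On the geometry, the forecaster argued that the enamine-type carbon would attack before the nitrogen had departed. The new bond should therefore be partly made, and the old bond should be stretched but still substantial. The forecaster pictured the forming bond as the longer of the two. It judged that both sides would be of comparable stability, and it concluded that the transition state would be central.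

Whose numbers can answer this, and of what kind are they?

The RGD1 data set reports no path followed from this saddle point at a DFT level; it assigned the saddle point to this reaction with a trained classifier. The saddle point and the energies are the set's: electronic energies at B3LYP-D3/TZVP in the gas phase, each side as the set optimised it. Ours, at B3LYP-D3(BJ)/def2-SVP on the set's geometries, are the bond orders (Wiberg, IAO basis) and the IAO charges.

How far apart are the atoms of the two changing bonds? The saddle point shows C6-C3 at 1.97 Å and N8-C6 at 1.58 Å at the transition state. How much bonding goes with those distances? The calculation gives a C6-C3 bond order of 0.49 and an N8-C6 bond order of 0.71. The other two ring bonds have a say as well: the calculation gives an N8-C7 bond order of 1.49 and a C7-C3 bond order of 1.15. A bond order alone does not tell what share of the change it stands for. On that share: C6-C3 has made 52% of its change in bond order, and N8-C6 has made 32% of its change in bond order. On the comparison of the two: at the transition state, C6-C3 is further along than N8-C6. For the pair as a whole, the two forming and breaking bonds have made 42% of their change in bond order on average at the transition state. How is the charge spread over the ring atoms? The calculation puts 0.47 e on C6, -0.16 e on N8 and -0.31 e on C3.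

How high does the saddle point stand? The calculation gives a barrier of 50.1 kcal/mol above the reactant. What separates the two sides? The calculation gives a reaction energy of -9.4 kcal/mol. For the way back it gives a reverse barrier of 59.5 kcal/mol above the product. At this level the product lies further below the reactant than the forecast of comparable stability suggested.

Now the verdicts, item by item. On the new bond: the blind forecast of 2.15 Å for C6-C3 at the transition state came out 0.18 Å too long. On the old bond: the forecast of 1.90 Å for N8-C6 came out 0.32 Å too long. On the place of the saddle point between the two sides: the blind forecast that the transition state would be central holds: the saddle point is central. On the height: the blind forecast of 38.0 kcal/mol for the barrier came out 12.1 kcal/mol too low.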